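One bond has to be made and one has to be broken in `C[N+:4](C)([O-:6])[CH2:8][C:9]#[C:1]c1ccco1>>C[N:4](C)[O:6][C:1](c1ccco1)=[C:9]=[CH2:8]`: C1-O6 forms and C8-N4 breaks. The step drawn here, read from left to right, is a [2,3] shift of propargylamine N-oxides to O-allenyl hydroxylamines.

What do the drawn structures demand of the atoms around those two bonds? On the left, N4 carries two methyl groups, a formal positive charge, O6 with a formal negative charge, and the methylene carbon C8. C8 is joined to C9, and C9 is triple-bonded to C1, which bears the furan ring. On the right, O6 bridges N4 and C1, and the formal charges are gone. C9-C8 rises to a double bond. C1-C9, drawn triple on the left, is drawn double on the right.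

What has to be known before anyone quotes a barrier for this change? Which kind of energy is meant, counted from where, and by which method? One convention comes ahead of any figure: unless the sentence names something else, read every energy as electronic energy at ωB97M-V/def2-TZVP on geometries from B3LYP-D3(BJ)/def2-SVP in the gas phase and every barrier as measured from the reactant at its lowest located minimum. On that footing, the step has a barrier that comes to 24.5 kcal/mol in electronic energy above the reactant at its lowest located minimum at ωB97M-V/def2-TZVP//B3LYP-D3(BJ)/def2-SVP in the gas phase.

Is bare electronic energy all that a barrier can mean? Zero-point energy comes in next, and the step shows a barrier that comes to 22.7 kcal/mol in electronic energy with zero-point energy above the reactant at its lowest located minimum at ωB97M-V/def2-TZVP//B3LYP-D3(BJ)/def2-SVP in the gas phase. What of the thermal terms? The calculation yields a barrier that comes to 22.7 kcal/mol in enthalpy above the reactant at its lowest located minimum at ωB97M-V/def2-TZVP//B3LYP-D3(BJ)/def2-SVP in the gas phase. Free energy is the next question, and the step has a barrier that comes to 22.7 kcal/mol in free energy (harmonic, 1 atm) above the reactant at its lowest located minimum at ωB97M-V/def2-TZVP//B3LYP-D3(BJ)/def2-SVP in the gas phase.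

The soft vibrations call for a second look. The treatment of low modes after Grimme gives each vibration an entropy between that of a harmonic oscillator and that of a free rotor, nearer the rotor the softer the vibration, while zero-point energy and enthalpy stay harmonic. With that treatment the calculation arrives at a barrier that comes to 22.6 kcal/mol in free energy (low modes after Grimme, 1 atm) above the reactant at its lowest located minimum at ωB97M-V/def2-TZVP//B3LYP-D3(BJ)/def2-SVP in the gas phase.

Does the standard state touch these figures? The harmonic treatment now gives a barrier that comes to 22.7 kcal/mol in free energy (harmonic, 1 M) above the reactant at its lowest located minimum at ωB97M-V/def2-TZVP//B3LYP-D3(BJ)/def2-SVP in the gas phase. The treatment of the low modes gives a barrier that comes to 22.6 kcal/mol in free energy (low modes after Grimme, 1 M) above the reactant at its lowest located minimum at ωB97M-V/def2-TZVP//B3LYP-D3(BJ)/def2-SVP in the gas phase.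

And the method itself? Keeping the same geometries and asking again, the calculation reports that the barrier in electronic energy above the reactant at its lowest located minimum in the gas phase, always with the saddle point and the minima on both sides as optimised at B3LYP-D3(BJ)/def2-SVP, comes to 14.3 kcal/mol at B3LYP-D3(BJ)/def2-SVP, 15.4 kcal/mol at B3LYP-D3(BJ)/6-31G(d), 26.3 kcal/mol at M06-2X/6-311+G(d,p), 23.8 kcal/mol at M06-2X/6-31G(d) and 24.5 kcal/mol at ωB97M-V/def2-TZVP. How far does each method stand from the one that supplied the geometries? In the first comparison, from B3LYP-D3(BJ)/def2-SVP to B3LYP-D3(BJ)/6-31G(d)//B3LYP-D3(BJ)/def2-SVP the barrier, counted from the reactant at its lowest located minimum, rises by 1.1 kcal/mol; both barriers are in electronic energy in the gas phase. In the second, from B3LYP-D3(BJ)/def2-SVP to M06-2X/6-31G(d)//B3LYP-D3(BJ)/def2-SVP the barrier, counted from the reactant at its lowest located minimum, rises by 9.5 kcal/mol; both barriers are in electronic energy in the gas phase. In the third, from B3LYP-D3(BJ)/def2-SVP to M06-2X/6-311+G(d,p)//B3LYP-D3(BJ)/def2-SVP the barrier, counted from the reactant at its lowest located minimum, rises by 12.0 kcal/mol; both barriers are in electronic energy in the gas phase.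

Where does the step lead? The path has a reaction energy that comes to -15.4 kcal/mol in electronic energy between the minima at the two ends of the path at ωB97M-V/def2-TZVP//B3LYP-D3(BJ)/def2-SVP in the gas phase. It also has a reaction energy that comes to -21.2 kcal/mol in electronic energy between the minima at the two ends of the path at B3LYP-D3(BJ)/def2-SVP in the gas phase.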